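`CC[C:4]#[N+:7][N-:5]C.CO[C:9]#[CH:8]>>CC[c:4]1[n:7][n:5](C)[cH:8][c:9]1OC`

`C[N-:5][N+:7]#[C:4]C(F)(F)F.CO[C:9]#[CH:8]>>CO[c:9]1[c:4](C(F)(F)F)[n:7][n:5](C)[cH:8]1`

Read from left to right, both reactions drawn here are of one class: each is a 1,3-dipolar cycloaddition of a nitrile imine to an alkyne.

One change separates the two structures: the group on C4, ethyl in the ethyl member and trifluoromethyl in the trifluoromethyl member. The rest of the two drawings is shared, so I'm writing it down once. The nitrile imine is a chain of three heavy atoms: C4 is triple-bonded to N7, and N7 is single-bonded to N5. N7 has a formal plus, N5 has a formal minus, and N5 also carries a methyl group. The alkyne is a terminal one: C8 has its hydrogen, C9 carries a methoxy group, and the two are joined by a triple bond. Two bonds form, C4-C9 and N5-C8, and no bond breaks as drawn. C4-N7 and C9-C8 are triple bonds in the drawn reactants and ring bonds in the drawn products. So C4 is an atom that gains a bond, and the changed group sits directly on it. Each product is a pyrazole, a five-membered ring running C4, N7, N5, C8, C9, with no formal charges left. In that ring N5 has its methyl group, C8 its hydrogen, C9 its methoxy group, and C4 its ethyl or trifluoromethyl group.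

The level B3LYP-D3(BJ)/def2-SVP and the gas phase apply to every barrier here; both members' barriers are counted from the separated molecules; gaps of 1.0 kcal/mol or less are left uncalled; both kinds of energy are computed on one set of geometries, optimised at B3LYP-D3(BJ)/def2-SVP, with the harmonic frequencies from there; a free energy here means 298.15 K and an ideal gas at 1 atm for every molecule; the free energy, unlike the electronic energy, counts that two separate molecules give up free motion to reach one saddle point.

In electronic energy the calculation gives 3.7 kcal/mol for the ethyl member and 4.9 kcal/mol for the trifluoromethyl member; the gap is 1.2 kcal/mol, and the lower barrier is the ethyl member's.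

In free energy one finds a barrier of 15.5 kcal/mol for the ethyl member and of 18.1 kcal/mol for the trifluoromethyl member; between the two lies a gap of 2.6 kcal/mol, the ethyl member being the lower.

The barriers move by +11.8 kcal/mol for the ethyl member and by +13.2 kcal/mol for the trifluoromethyl member between electronic energy and free energy; the gap between the two, counted as the trifluoromethyl member's barrier less the ethyl member's, changes from +1.2 kcal/mol to +2.6 kcal/mol, by 1.4 kcal/mol.

With 35 pairs of 56 reactions of this class counted, 12.4 kcal/mol is the median size of a barrier's move and 0.4 kcal/mol that of a gap's; eight of ten gaps move by 0.8 kcal/mol or less; 20 of the pairs have a gap that is called in electronic energy: in free energy the order is kept in 14 of these, turned round in none and too close to call in 6; this pair is among those counted.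

When a further pair of the class is taken up, carry the gap over from electronic energy to free energy unchanged and allow 0.8 kcal/mol, which covers eight cases of ten; a single barrier is another matter: its median move, 12.4 kcal/mol, is at least twice the gap's, 0.4 kcal/mol; how true the harmonic treatment is lies outside these numbers.

This pair's gap moves by 1.4 kcal/mol, beyond the allowance of 0.8 kcal/mol; the order of the two holds, with the ethyl member the lower in electronic energy as in free energy.

How often such an estimate holds was counted on some computed cases of the class; for further cases it may hold less often.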